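I start with what is drawn. The amino member is `N/[CH:7]=[C:2](\O)[N:1]=[CH2:3]`. The methyl member is `C/[CH:7]=[C:2](\O)[N:1]=[CH2:3]`. Both hold the same chain of four reacting atoms: C7, C2, N1, C3. C2 carries a hydroxyl group in both. C3 is a plain methylene end. The one thing that varies sits directly on C7, an amino group in one case and a methyl group in the other. C7 is an atom that gains a bond: C7-C3 forms, and a ring of four atoms closes, as in `NC1CN=C1O`.

Now, what would I expect from the structures alone? A forecaster reasoned that the methyl group should do little to the barrier. It reasoned that the amino lone pair would enrich C7 (probably a mistake, since an enamine's lone pair enriches the far carbon of the double bond, here C2) and would push density along the chain toward C3. The forecaster argued that a giving group at one terminus and an accepting imine carbon at the other should stabilise the closing geometry. It thought that some conjugation of the amino group would be lost as C7 pyramidalises, which would trim the advantage. The forecaster concluded that the amino member would have the lower barrier, and that the margin would be limited.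

I fix the convention before any energy: unless something else is named, an energy here is an electronic energy at ωB97M-V/def2-TZVP on geometries from B3LYP-D3(BJ)/def2-SVP in the gas phase, and a barrier is counted from the minimum at the reactant end of the path. On which member: the blind forecast that the amino member would have the lower barrier holds: the barrier in electronic energy above the minimum at the reactant end of the path at ωB97M-V/def2-TZVP//B3LYP-D3(BJ)/def2-SVP in the gas phase for the methyl member, 32.4 kcal/mol, is higher than that for the amino member, 28.0 kcal/mol. The blind forecast of 3.0 kcal/mol for the gap by which the amino member would lie below the other, both barriers taken in electronic energy above the minimum at the reactant end of the path at ωB97M-V/def2-TZVP//B3LYP-D3(BJ)/def2-SVP in the gas phase, came out 1.4 kcal/mol too small, which counts as a hit. Stated as the difference itself, the barrier in electronic energy above the minimum at the reactant end of the path at ωB97M-V/def2-TZVP//B3LYP-D3(BJ)/def2-SVP in the gas phase of the amino member lies 4.4 kcal/mol below that of the methyl member.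

I move to the transition states. The group stands on C7. The bond to ask about is C7-C3. Its length comes up at once: C7-C3 at the transition state of the methyl member, 2.17 Å, and that bond at the transition state of the amino member, 2.17 Å, are about the same. For anything about bond orders I need a definition: the bond orders are of Wiberg's kind, in the IAO basis, at B3LYP-D3(BJ)/def2-SVP. On how far the new bond has come, the share of its change in bond order that C7-C3 has made at the transition state of the amino member, 48%, is smaller than that at the transition state of the methyl member, 54%. As for position along the path, the transition state is central in both members.

Where does each step end? In the calculation, the reaction energy in electronic energy between the minima at the two ends of the path at ωB97M-V/def2-TZVP//B3LYP-D3(BJ)/def2-SVP in the gas phase for the amino member, -3.6 kcal/mol, is higher than that for the methyl member, -6.7 kcal/mol.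

One check is left, the barriers on the geometry's own method. The amino member has a 29.3 kcal/mol barrier in electronic energy above the minimum at the reactant end of the path at B3LYP-D3(BJ)/def2-SVP in the gas phase for the amino member. The methyl member has a 33.3 kcal/mol barrier in electronic energy above the minimum at the reactant end of the path at B3LYP-D3(BJ)/def2-SVP in the gas phase for the methyl member.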